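Let us put both molecules on the board and look at what sits on the reacting atoms. In `C/[N:1]=[N+:5](\C)[N-:9]C(=O)C(F)(F)F` we have a chain of three nitrogens: N1 carries a methyl group and is double-bonded to N5, N5 carries another methyl group and the formal positive charge, and N9 carries the formal negative charge and the trifluoroacetyl group. In `c1coc([C:7]#[CH:2])n1` we have a terminal triple bond: C7 carries the oxazolyl ring, attached at the ring carbon between oxygen and nitrogen, and C2 carries a hydrogen.

Two new bonds must join the ends of the chain to the ends of the triple bond, and we can draw that in two ways. Path 1 joins N1 to C2 and N9 to C7: `C/[N:1]=[N+:5](\C)[N-:9]C(=O)C(F)(F)F.c1coc([C:7]#[CH:2])n1>>C[N:1]1[N:5](C)[N:9](C(=O)C(F)(F)F)[C:7](c2ncco2)=[CH:2]1`. Path 2 joins N1 to C7 and N9 to C2: `C/[N:1]=[N+:5](\C)[N-:9]C(=O)C(F)(F)F.c1coc([C:7]#[CH:2])n1>>C[N:1]1[N:5](C)[N:9](C(=O)C(F)(F)F)[CH:2]=[C:7]1c1ncco1`. On either path N1-N5 drops to a single bond, the triple bond between C2 and C7 drops to a double bond, and a five-membered ring closes. The same atoms end up in the ring, and the whole question is which end of the chain meets which carbon.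

What can be argued from the drawings alone? The forecaster reasoned that the formal negative charge would make N9 the most nucleophilic nitrogen. The forecaster thought that the oxazolyl ring would act on the triple bond as a pi-acceptor, and it reasoned that C2 would be the more electrophilic carbon. Pairing that nitrogen with that carbon would put N9 on C2 and N1 on C7, which would be path 2. The forecaster also pictured the oxazolyl ring on C7 meeting the trifluoroacetyl group on N9 in path 1, and it thought that path 2 would keep these two groups apart. The forecaster expected that path 2 would have the lower barrier, and it guessed a size for the gap as well.

What follows is electronic energy at ωB97M-V/def2-TZVP on geometries from B3LYP-D3(BJ)/def2-SVP in the gas phase wherever nothing else is named, with each barrier counted from the separated molecules. On the ordering of the two paths, the blind forecast that path 2 would have the lower barrier holds: the barrier in electronic energy above the separated molecules at ωB97M-V/def2-TZVP//B3LYP-D3(BJ)/def2-SVP in the gas phase on path 2, 9.6 kcal/mol, is lower than that on path 1, 12.1 kcal/mol. The blind forecast of 3.0 kcal/mol for the gap by which path 2 would lie below the other, both barriers taken in electronic energy above the separated molecules at ωB97M-V/def2-TZVP//B3LYP-D3(BJ)/def2-SVP in the gas phase, came out 0.5 kcal/mol too large, which counts as a hit.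

Now we look at the two transition states themselves, each with its reacting atoms in a ring of five atoms. Bond orders are Wiberg bond orders in the IAO basis, at B3LYP-D3(BJ)/def2-SVP. We begin with path 1, where N1-C2 stands at 35% of its change in bond order at the transition state of path 1, and N9-C7 stands at 21% of its change in bond order. We now turn to path 2, where N1-C7 stands at 26% of its change in bond order at the transition state of path 2, and N9-C2 stands at 36% of its change in bond order.

With both saddle points drawn, we can set them on the common zero. Path 2 is favoured over path 1, of the paths computed, and the barrier in electronic energy above the separated molecules at ωB97M-V/def2-TZVP//B3LYP-D3(BJ)/def2-SVP in the gas phase of path 1 lies 2.5 kcal/mol above that of path 2.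

How do the two transition states compare? The transition state is early in both paths. Next we ask how far the new bonds have come on each path. The mean share of their change in bond order that the two forming bonds have made at the transition state of path 2, 31%, and that at the transition state of path 1, 28%, are about the same. The balance between the two new bonds is the next entry on the board: the synchronicity at the transition state of path 1, 0.76, is smaller than that at the transition state of path 2, 0.83.

Past the saddle points stand the two ring products. For these, the reaction energy in electronic energy between the separate, relaxed molecules of the two sides at ωB97M-V/def2-TZVP//B3LYP-D3(BJ)/def2-SVP in the gas phase on path 1, -64.0 kcal/mol, is higher than that on path 2, -66.2 kcal/mol. One remaining pair of barriers belongs on the board: the barrier in electronic energy above the separated molecules at B3LYP-D3(BJ)/def2-SVP in the gas phase on path 1, 5.7 kcal/mol, is higher than that on path 2, 3.2 kcal/mol.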